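Which groups sit on the reacting atoms in `Fc1cc(F)cc([C:5]#[N+:6][S-:1])c1.C[C:2]#[C:7]Br>>C[c:2]1[c:5](-c2cc(F)cc(F)c2)[n:6][s:1][c:7]1Br`?

The step drawn here, read from left to right, is a 1,3-dipolar cycloaddition of a nitrile sulfide to an alkyne.

What does the nitrile sulfide bring to the reaction? C5 carries a phenyl ring with two fluorine atoms, each meta to the ring carbon bonded to C5. C5 is joined by a triple bond to N6, which bears a formal positive charge. N6 is bonded to S1, the terminal atom of the chain, which bears a formal negative charge and carries no other group.

What does the alkyne bring? Its two triply bonded carbons carry different groups: C2 bears a methyl group and C7 bears a bromine atom. Neither carbon bears a hydrogen atom.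

Which new bonds join the two molecules? Two bonds form. C5-C2 links the carbon bearing the difluorophenyl ring to the carbon bearing the methyl group. S1-C7 links the sulfur atom to the carbon bearing the bromine atom.

What becomes of the two triple bonds? C5-N6 and C2-C7 are drawn triple in the reactants. In the product each of them is a bond of a five-membered ring made up of C2, C5, N6, S1 and C7. The product is drawn with no formal charge on N6 or S1.

A barrier is counted from the separated molecules; every barrier here is an electronic energy at B3LYP-D3(BJ)/def2-SVP; every structure stays as optimised in the gas phase; a solvent model changes the energy alone.

The barrier of this step is 10.9 kcal/mol in the gas phase, 11.8 kcal/mol in a conductor-like polarizable continuum model of toluene: the change of medium shifts the barrier by +0.9 kcal/mol.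

In the class as counted, 413 steps, a median shift of +1.3 kcal/mol is found, and a span of +1.0 kcal/mol to +2.0 kcal/mol for eight of ten; this step is one of the counted; it lies below that span.

As for a further step of this class, the estimate of the barrier in the conductor-like model of toluene is the value in the gas phase plus 1.3 kcal/mol, in most cases within 0.7 kcal/mol, the span's greatest distance from the median; the margin speaks of the shift alone and leaves open whether the continuum model is right; the margin of this class is larger than half of its median shift (0.7 kcal/mol against 1.3 kcal/mol): in eight of ten counted steps the barrier shifts the same way, by +1.0 kcal/mol at one end and +2.0 kcal/mol at the other.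

Carried out on this step, the rule gives 10.9 kcal/mol plus 1.3 kcal/mol, that is 12.2 kcal/mol; in the conductor-like model of toluene the calculation finds 11.8 kcal/mol, and that leaves 0.4 kcal/mol, inside the margin; without the 1.3 kcal/mol of the rule the gap is 0.9 kcal/mol; the margin goes by the span's longer side, so a step past the end that lies nearer the median may still be inside it.

How often such an estimate holds was counted on some computed cases of the class; for further cases it may hold less often.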